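Which bonds change when this sulfine meets this alkyne, and what does the calculation make of the step?

Look first at the groups on the reacting atoms in the drawing: `C[C:5](C)=[S+:3][O-:2].FC(F)(F)[C:1]#[CH:4]>>C[C:5]1(C)[S:3][O:2][CH:4]=[C:1]1C(F)(F)F`. As drawn, from left to right, this step is a 1,3-dipolar cycloaddition of a sulfine (a thiocarbonyl oxide) to an alkyne.

On the left stands the sulfine `C[C:5](C)=[S+:3][O-:2]`. Its C5 carries two methyl groups and is double-bonded to S3; S3 bears a formal positive charge and is joined to O2, which bears a formal negative charge. Beside it stands the alkyne `[CH:4]#[C:1]C(F)(F)F`, whose triple bond C1-C4 has a trifluoromethyl group on C1 and a single hydrogen on C4. On the right stands the product `C[C:5]1(C)[S:3][O:2][CH:4]=[C:1]1C(F)(F)F`, one neutral molecule with a ring of five atoms, running C5, S3, O2, C4, C1 and back to C5. Two bonds are new there: C5-C1 joins the carbon with the two methyl groups to the carbon with the trifluoromethyl group, and O2-C4 joins the oxygen to the carbon with the hydrogen. C5-S3 drops to a single bond. Between C1 and C4 the product has a double bond in place of the triple bond. Neither S3 nor O2 bears a formal charge on the product side.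

The geometries come from B3LYP-D3(BJ)/def2-SVP and stay the same at both levels; each reaction energy is taken between the separate, relaxed molecules of the two sides; all energies are electronic energies in the gas phase. For this step the calculation gives a reaction energy of -68.0 kcal/mol at B3LYP-D3(BJ)/def2-SVP and of -47.9 kcal/mol at B3LYP-D3(BJ)/def2-TZVP, a shift of +20.1 kcal/mol. Over 679 counted steps of this class, the shift has a median of +19.0 kcal/mol, eight of ten from +17.7 kcal/mol to +20.7 kcal/mol; among those counted, this step lies inside that span. On a further step of the class, add 19.0 kcal/mol to the value at B3LYP-D3(BJ)/def2-SVP, and the result estimates its reaction energy at B3LYP-D3(BJ)/def2-TZVP; the margin is 1.7 kcal/mol, that span's farthest reach from its median; what the margin covers is the shift's spread among the counted steps, not the error of either level. On this step: -68.0 kcal/mol plus 19.0 kcal/mol gives -49.0 kcal/mol, against -47.9 kcal/mol at B3LYP-D3(BJ)/def2-TZVP, 1.1 kcal/mol away, inside the margin.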